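A: Start from the drawing, `C[C:5]1([NH:3][CH:2]=O)NC[CH2:7]1`. C5 is a ring carbon of a four-membered ring that holds one nitrogen. It carries a methyl group, the ring nitrogen, the ring methylene C7, and outside the ring the nitrogen N3. N3 bears a hydrogen and the formyl carbon C2.

B: And the product?

A: `[H]/[N:3]=[C:5](/C)NC[CH2:7][CH:2]=O`. The ring is gone. C7 now carries the formyl carbon, and C5 is drawn with a double bond to N3.

B: Then name the bonds.

A: C7-C2 forms. C7-C5 breaks, which opens the ring. C2-N3 breaks, which frees the formyl group from nitrogen. C5-N3 rises to a double bond. The formyl group travels from N3 to C7 across C5.

B: Which atoms take part at the saddle point?

A: C2, N3, C5 and C7, and these reacting atoms form a ring of four atoms.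

B: How high is the climb? Give the convention before the number.

A: Here it is: unless something else is named, an energy here is an electronic energy at ωB97M-V/def2-TZVP on geometries from B3LYP-D3(BJ)/def2-SVP in the gas phase, and a barrier is counted from the minimum at the reactant end of the path. For this reaction the calculation finds a barrier of 75.6 kcal/mol in electronic energy above the minimum at the reactant end of the path at ωB97M-V/def2-TZVP//B3LYP-D3(BJ)/def2-SVP in the gas phase.

B: And where does the path end?

A: The two ends of the path are separated by a reaction energy of -3.9 kcal/mol in electronic energy between the minima at the two ends of the path at ωB97M-V/def2-TZVP//B3LYP-D3(BJ)/def2-SVP in the gas phase.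

B: Now leave that barrier aside. What was available from related reactions, and what makes them related?

A: The definition comes next, then the count.

The members of the class share this much: C7-C2 forms, C7-C5 and C2-N3 break, and C5-N3 changes its bond order, from one reactant molecule, in the RGD1 data set, computed anew at B3LYP-D3(BJ)/def2-SVP. Nothing else is shared by rule.

The numbers of the class are counted over 31 of the reactions of this class from the RGD1 data set that we have computed anew, each with a path of our own that joins its two ends.

B: Where does the middle of that set lie?

A: The anchor is a median barrier of the class of 84.1 kcal/mol in electronic energy above the minimum at the reactant end of the path.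

B: That count includes our case. What does the card say when the case is taken out?

A: In that test, the class card's estimate of 84.9 kcal/mol for the barrier in electronic energy above the minimum at the reactant end of the path at ωB97M-V/def2-TZVP//B3LYP-D3(BJ)/def2-SVP in the gas phase, made without this reaction, came out 9.3 kcal/mol too high.

B: How good is this way of estimating across the set?

A: The same procedure gives a mean absolute error of 12.4 kcal/mol for the card's own estimate of the barrier in electronic energy (the median of the other members), each member left out in turn.

B: On to the geometry. What do the transition states of the set look like at the three bonds?

A: They show a median C7-C2 length of 1.95 Å at the transition states of the class, a median C7-C5 length of 2.07 Å and a median C2-N3 length of 1.60 Å.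

B: And the spread?

A: Two markers exist, a 90th-percentile C7-C2 length of 2.18 Å and a 10th-percentile C7-C5 length of 1.76 Å.

B: What does our own saddle point have?

A: The optimised structure has C7-C2 at 2.03 Å and C7-C5 at 2.19 Å and C2-N3 at 1.58 Å at the transition state.

B: Take the card's estimates bond by bond.

A: For the new bond, the class card's estimate of 1.95 Å for C7-C2 at the transition state, made without this reaction, came out 0.08 Å too short. For the ring bond, the class card's estimate of 2.07 Å for C7-C5 at the transition state, made without this reaction, came out 0.12 Å too short. For the bond from nitrogen to the formyl carbon, the class card's estimate of 1.60 Å for C2-N3 at the transition state, made without this reaction, came out 0.02 Å too long.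

B: How do the two bonds at C7 compare in length?

A: C7-C2 at the transition state, 2.03 Å, is shorter than C7-C5, 2.19 Å.

B: Length is one thing, progress another. What is progress counted in?

A: For that, bond orders are Wiberg bond orders in the IAO basis, at B3LYP-D3(BJ)/def2-SVP.

B: Which of the two breaking bonds has come further, and where on the path does the saddle point lie?

A: By that count C7-C5 is further along than C2-N3 at the transition state, and the saddle point is central.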